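Which groups sit on the reacting atoms, before anything moves? The reaction as drawn is `COc1ccc2[c:4]([C:2](=[O:10])[O-:7])[n:3][o:8][c:9]2c1>>COc1ccc([C:4]#[N:3])[c:9]([O-:8])c1.[C:2](=[O:10])=[O:7]`. C4 belongs to a five-membered ring and carries a carboxylate group, whose carbon is C2 and whose oxygens are O10 and O7, with O7 drawn with the negative charge. C4 is bonded to N3, N3 to O8, and O8 to C9 of the benzene ring, and that benzene ring also bears a methoxy group.

The step drawn here, read from left to right, is a Kemp decarboxylation, in which a 1,2-benzisoxazole-3-carboxylate loses carbon dioxide in one step as the N-O bond breaks.

What must change? Two bonds break, C2-C4 and N3-O8. On the right of the arrow, O8 carries the negative charge on the benzene ring, C4 and N3 are joined by a triple bond in a cyano group, and C2 stands with O7 and O10 in carbon dioxide.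

What could be expected from this drawing alone? The forecaster reasoned that the carboxylate was the only pushing group. The forecaster expected a barrier typical of an anionic fragmentation in one motion, with no bond formed between separate fragments. The forecaster reasoned that a carbon-carbon single bond and a weak nitrogen-oxygen bond would be traded for a carbon-nitrogen triple bond and a second carbon-oxygen double bond in carbon dioxide. To the forecaster, carbon dioxide was a thermodynamic sink. The forecaster expected that trade to release energy.

What has to be known now is the height of the saddle point, and a height means nothing until its terms are fixed. Here the level is ωB97M-V/def2-TZVP//B3LYP-D3(BJ)/ma-def2-SVP (with p functions on hydrogen) in a conductor-like polarizable continuum model of acetonitrile and the energies are given in electronic energy, unless something else is named; a barrier is counted from the reactant at its lowest located minimum; the geometries were optimised in that medium too. For this step the calculation arrives at a barrier of 27.7 kcal/mol in electronic energy above the reactant at its lowest located minimum at ωB97M-V/def2-TZVP//B3LYP-D3(BJ)/ma-def2-SVP (with p functions on hydrogen) in a conductor-like polarizable continuum model of acetonitrile. The blind forecast of 16.0 kcal/mol for the barrier in electronic energy above the reactant at its lowest located minimum at ωB97M-V/def2-TZVP//B3LYP-D3(BJ)/ma-def2-SVP (with p functions on hydrogen) in a conductor-like polarizable continuum model of acetonitrile lies 11.7 kcal/mol under the calculated value.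

Is that the only number to quote? The same saddle point can be stated in several kinds of energy, so each has to be asked for in turn. Zero-point energy is the vibrational energy that a molecule keeps in its lowest vibrational state. With that term included, the saddle point stands at a barrier of 24.9 kcal/mol in electronic energy with zero-point energy above the reactant at its lowest located minimum at ωB97M-V/def2-TZVP//B3LYP-D3(BJ)/ma-def2-SVP (with p functions on hydrogen) in a conductor-like polarizable continuum model of acetonitrile. Next comes a barrier of 25.4 kcal/mol in enthalpy above the reactant at its lowest located minimum at ωB97M-V/def2-TZVP//B3LYP-D3(BJ)/ma-def2-SVP (with p functions on hydrogen) in a conductor-like polarizable continuum model of acetonitrile.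

What does the free energy say? The harmonic treatment yields a barrier of 24.7 kcal/mol in free energy (harmonic, 1 atm) above the reactant at its lowest located minimum at ωB97M-V/def2-TZVP//B3LYP-D3(BJ)/ma-def2-SVP (with p functions on hydrogen) in a conductor-like polarizable continuum model of acetonitrile. Does the handling of the low modes matter? The treatment after Grimme yields a barrier of 24.6 kcal/mol in free energy (low modes after Grimme, 1 atm) above the reactant at its lowest located minimum at ωB97M-V/def2-TZVP//B3LYP-D3(BJ)/ma-def2-SVP (with p functions on hydrogen) in a conductor-like polarizable continuum model of acetonitrile. The standard state remains to be checked: the harmonic treatment stands at a barrier of 24.7 kcal/mol in free energy (harmonic, 1 M) above the reactant at its lowest located minimum at ωB97M-V/def2-TZVP//B3LYP-D3(BJ)/ma-def2-SVP (with p functions on hydrogen) in a conductor-like polarizable continuum model of acetonitrile, and the low-mode treatment at a barrier of 24.6 kcal/mol in free energy (low modes after Grimme, 1 M) above the reactant at its lowest located minimum at ωB97M-V/def2-TZVP//B3LYP-D3(BJ)/ma-def2-SVP (with p functions on hydrogen) in a conductor-like polarizable continuum model of acetonitrile.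

Where does the step lead once the saddle point is passed?

The path carries a -24.9 kcal/mol reaction energy in electronic energy between the minima at the two ends of the path at B3LYP-D3(BJ)/ma-def2-SVP (with p functions on hydrogen) in a conductor-like polarizable continuum model of acetonitrile. The path also carries a -26.6 kcal/mol reaction energy in electronic energy between the minima at the two ends of the path at ωB97M-V/def2-TZVP//B3LYP-D3(BJ)/ma-def2-SVP (with p functions on hydrogen) in a conductor-like polarizable continuum model of acetonitrile. The separated products show a -23.6 kcal/mol reaction energy in electronic energy between the separate, relaxed molecules of the two sides at ωB97M-V/def2-TZVP//B3LYP-D3(BJ)/ma-def2-SVP (with p functions on hydrogen) in a conductor-like polarizable continuum model of acetonitrile. The blind forecast of -38.0 kcal/mol for the reaction energy in electronic energy between the separate, relaxed molecules of the two sides at ωB97M-V/def2-TZVP//B3LYP-D3(BJ)/ma-def2-SVP (with p functions on hydrogen) in a conductor-like polarizable continuum model of acetonitrile lies 14.4 kcal/mol under the calculated value.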